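The cyclopropyl member: `C/[N+:5]([CH2-:2])=[CH:1]/C#N.C1CC1[CH:4]=[CH2:3]>>C[N:5]1[CH2:2][C@@H:4](C2CC2)[CH2:3][C@H:1]1C#N`. The methyl member: `C/[N+:5]([CH2-:2])=[CH:1]/C#N.C[CH:4]=[CH2:3]>>C[N:5]1[CH2:2][C@H:4](C)[CH2:3][C@@H:1]1C#N`. The pair shown is made of two reactions of a single class: each time, from left to right as drawn, a 1,3-dipolar cycloaddition of an azomethine ylide to an alkene.

One change separates the two drawings: C4 carries a cyclopropyl group in the cyclopropyl member and a methyl group in the methyl member. The left-hand side of each holds two separate molecules. One is the same azomethine ylide both times, with N5 between C1 and C2, a formal positive charge on N5, a formal negative charge on C2 and the cyano group on C1. The other is the alkene, with C3 as its methylene end and C4 as the carbon bearing the group. The right-hand side of each holds one neutral molecule, a saturated five-membered ring with one nitrogen in it. Two bonds are new there: C1-C3 forms and C2-C4 forms. C3-C4 drops to a single bond. The carbon-nitrogen double bond of the ylide is a single bond on the right, and the formal charges are gone. No two atoms bonded on the left are unbonded on the right. The changed group sits directly on C4, an atom whose bonds change, on both sides: an alkene carbon on the left, and on the right a ring carbon bonded to C2 and C3.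

At neither level is a structure relaxed again: reactants and products stand as optimised at B3LYP-D3(BJ)/def2-SVP; what is compared throughout is the electronic reaction energy in the gas phase; reaction energies are ranked with their signs, the more negative being the lower, and not ranked at 1.0 kcal/mol or less apart; right-hand side less left-hand side, taken between the separate, relaxed molecules of the two sides: that is either member's reaction energy. The reaction energies at B3LYP-D3(BJ)/def2-SVP are -58.3 kcal/mol (the cyclopropyl member) and -56.5 kcal/mol (the methyl member); the two differ by 1.8 kcal/mol, with the cyclopropyl member the lower. The cyclopropyl member's reaction energy at B3LYP-D3(BJ)/def2-TZVP amounts to -51.8 kcal/mol, the methyl member's to -50.2 kcal/mol, so that the cyclopropyl member lies 1.6 kcal/mol lower. The difference, the methyl member's reaction energy less the cyclopropyl member's, is itself a reaction energy: that of a formal exchange, the methyl member's reaction run forwards and the cyclopropyl member's run backwards. The cyclopropyl member's reaction energy shifts by +6.5 kcal/mol between B3LYP-D3(BJ)/def2-SVP and B3LYP-D3(BJ)/def2-TZVP; the methyl member's shifts by +6.3 kcal/mol; the difference was +1.8 kcal/mol and becomes +1.6 kcal/mol: a change of 0.2 kcal/mol. For this class the count runs over 603 pairs, which draw on 487 reactions: the median shift of a reaction energy is 6.9 kcal/mol in size, the median change of a difference 0.5 kcal/mol; eight in ten differences change by 1.1 kcal/mol or less; 488 pairs can be ranked at B3LYP-D3(BJ)/def2-SVP, and at B3LYP-D3(BJ)/def2-TZVP the ranking is unchanged in 441, reversed in none and lost, as too close, in 47; this pair was itself counted for the class. For one more pair from the class, no correction is applied: the difference at B3LYP-D3(BJ)/def2-SVP is taken over at B3LYP-D3(BJ)/def2-TZVP, and eight times out of ten that misses by 1.1 kcal/mol or less; of the 488 ranked pairs the ranking survives in 441; a difference changes by 0.5 kcal/mol in the median, a reaction energy on its own shifts by 6.9 kcal/mol: at least twice as much; what is measured is the change of level, not the error of either level. In this pair the difference changes by 0.2 kcal/mol, within the rule's 1.1 kcal/mol; the ranking is the same both times: the cyclopropyl member lies lower at B3LYP-D3(BJ)/def2-SVP and at B3LYP-D3(BJ)/def2-TZVP.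

How often such an estimate holds was counted on some computed cases of the class; for further cases it may hold less often.

With the geometries unchanged, a better level, ωB97M-V/def2-TZVP, gives reaction energies of -65.2 kcal/mol for the cyclopropyl member and -63.2 kcal/mol for the methyl member.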